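`CO[C@@H:1]1[CH:2]=[C:8](O[Si](C)(C)C)[C:6]1=O`

The one bond to break is C6-C1, while C6-C8, C2-C1 and C8-C2 each change order, as `CO[C@@H:1]1[CH:2]=[C:8](O[Si](C)(C)C)[C:6]1=O>>CO/[CH:1]=[CH:2]/[C:8](O[Si](C)(C)C)=[C:6]=O` draws them. The step drawn here, read from left to right, is an electrocyclic ring opening of a cyclobutenone to a vinylketene. The reactant, `CO[C@@H:1]1[CH:2]=[C:8](O[Si](C)(C)C)[C:6]1=O`, is a four-membered ring of C1, C2, C8 and C6, with a double bond between C2 and C8 and a carbonyl group on C6. C1 is a stereocentre and carries a methoxy group and one hydrogen. C2 carries one hydrogen, and C8 carries a trimethylsilyloxy group. The product, `CO/[CH:1]=[CH:2]/[C:8](=[C:6]=O)O[Si](C)(C)C`, is an open chain of four carbons running C1, C2, C8, C6. C8-C2 drops to a single bond. C2-C1 rises to a double bond, drawn with the methoxy group on C1 trans to C8 on C2. C6-C8 rises to a double bond, and C8, C6 and the oxygen on C6 make up the ketene unit. The methoxy group in the product stands on an alkene carbon, and C1 is a stereocentre in the reactant alone. All barriers rest on electronic energies from B3LYP-D3(BJ)/def2-SVP; the structures are the gas-phase ones throughout, and a solvent model is laid on them in single-point calculations; every barrier is taken from the reactant at its lowest located minimum. From the gas phase to a conductor-like polarizable continuum model of acetonitrile this step's barrier goes from 27.1 kcal/mol to 26.7 kcal/mol: the change of medium shifts the barrier by -0.4 kcal/mol. Looking at all 919 counted steps of this class, the shift of the barrier has +1.4 kcal/mol as its median and +0.4 kcal/mol to +2.1 kcal/mol as the span of eight in ten; this step is one of the counted; it lies below that span. Should a further step of the class come up, the barrier in the conductor-like model of acetonitrile is estimated as the one in the gas phase plus 1.4 kcal/mol; the margin on that is 1.0 kcal/mol, the span's greatest distance from the median; the margin tells how well the one medium's barrier can stand in for the other's, nothing on the continuum model's accuracy; more than half of the median shift is margin here (1.0 kcal/mol of 1.4 kcal/mol): the direction carries to a further step, the size much less so. On the present step 27.1 kcal/mol plus 1.4 kcal/mol comes out at 28.5 kcal/mol; the barrier computed in the conductor-like model of acetonitrile is 26.7 kcal/mol, and that leaves 1.8 kcal/mol, outside the margin; with nothing added the gap would be 0.4 kcal/mol: on this step the rule does worse than leaving the barrier as it is.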